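A: Here is the step: `c1(Cl)cc[c:6]([cH:7][c:9]1C)N[C@@H]1CN(CCC1)C(=O)Nc1ncc(s1)C.[CH3:3]>>C1[C@H](N[C:6]2=CC=C([C:9](C)[C@H:7]2[CH3:3])Cl)CN(CC1)C(Nc1ncc(s1)C)=O`. The forecaster thought of a methyl radical attacking C7, the ring carbon between C6 and C9.

B: What would that do to the ring?

A: It reasoned that C7 would turn tetrahedral and that the unpaired electron would spread over the other ring carbons.

B: And the energy balance?

A: The forecaster judged that the new carbon-carbon bond would outweigh the ring stabilization given up. It concluded that the transition state should be early.

B: How did it get from there to a height?

A: The forecaster judged methyl addition to plain benzene a fair yardstick. It reasoned that the amino group on C6 should push electron density toward C7. It also reasoned that the methyl group on C9 should help hold the spin. Both effects should lower the barrier slightly.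

B: Anything pulling the other way?

A: It expected the two neighbours of C7 to hinder the incoming radical a little. The forecaster argued that attraction between the radical and the large substrate should also lower the energy of the transition state. It expected a barrier a little below that of benzene.

B: And the forming bond?

A: The forecaster expected C7-C3 to be long at the transition state, far from a normal single bond.

B: Now the calculation. What are we looking at?

A: As drawn, the step is an attack of a small carbon radical at a ring carbon of a six-membered aromatic ring.

B: A neural network potential named OrbMol v2 produced the energies and coordinates. One convention: barriers count from the separate molecules, as gas-phase electronic energy.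

A: This addition has a 6.3 kcal/mol barrier. The blind forecast of 7.5 kcal/mol for the barrier proved 1.2 kcal/mol too high. The path was followed from a single starting conformer.

B: And the two sides of the step?

A: This step carries a -20.2 kcal/mol reaction energy, between the separated, relaxed molecules of both sides.

B: What about the two ring bonds at the attacked carbon?

A: The reactant has C9-C7 measuring 1.38 Å at the reactant end of the path and C6-C7 at 1.40 Å at the path's start. The transition state shows C9-C7 at 1.41 Å in the transition state and C6-C7 at 1.42 Å at the transition state. The product has C9-C7 of length 1.51 Å at the product end of the path and C6-C7 at 1.51 Å at the product end.

B: And the new bond itself?

A: The product shows a C7-C3 length of 1.55 Å at the product end. The transition state has C7-C3 measuring 2.20 Å at the saddle. The guess of 2.29 Å for C7-C3 came out 0.09 Å too long. The potential imitates ωB97M-V in def2-TZVPD. To agree with DFT on like steps, the energy of the separated reactants was raised by four tenths of a kcal/mol.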